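The forecaster reasoned from `COc1cccc(/[N:6]=[CH:8]/[C:5](C(F)(F)F)=[N+:9]=[N-:2])c1>>COc1cccc(-[n:6]2[cH:8][c:5](C(F)(F)F)[n:9][n:2]2)c1` that the lone pair of the imine nitrogen N6 would close onto the terminal nitrogen N2 of the diazo group. The step drawn here, read from left to right, is a ring closure of an alpha-diazoimine to a 1,2,3-triazole. In the drawn reactant, C8 links the imine nitrogen to C5, and C5 carries the diazo unit of N9 and N2 along with the trifluoromethyl group. The aryl ring with its meta methoxy group stands on N6. One bond forms, N6-N2, and the open chain of N6, C8, C5, N9 and N2 becomes a five-membered ring with three nitrogen atoms.

The forecaster reasoned that the drawn imine geometry placed the N6 lone pair on the same side as C5, so that no preliminary isomerization would be needed. The trifluoromethyl group was thought to make the diazo unit electron poor and N2 a better acceptor for the incoming lone pair. The aryl group was thought to stay nearly neutral toward that lone pair. The forecaster argued that the entropic cost should be small because the step is unimolecular and the chain preorganized. It concluded that this closure should be facile. The forecaster expected the step to run strongly downhill because the product would gain an aromatic ring. It inferred from that downhill course an early transition state. It expected the forming N6-N2 bond at that point to stand well beyond its final single-bond length.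

The height of the path comes next. The setting, unless another is named: free energy (low modes after Grimme, 1 atm), ωB97M-V/def2-TZVP//B3LYP-D3(BJ)/def2-SVP, the gas phase, with a barrier measured from the minimum at the reactant end of the path. The closure of the ring faces a barrier that comes to 8.0 kcal/mol above the minimum at the reactant end of the path, in free energy (low modes after Grimme, 1 atm) at ωB97M-V/def2-TZVP//B3LYP-D3(BJ)/def2-SVP in the gas phase. The blind forecast of 15.0 kcal/mol for the barrier in free energy (low modes after Grimme, 1 atm) above the minimum at the reactant end of the path at ωB97M-V/def2-TZVP//B3LYP-D3(BJ)/def2-SVP in the gas phase came out 7.0 kcal/mol too high. For the step as a whole, the calculation arrives at a -22.1 kcal/mol reaction energy between the minima at the two ends of the path, in free energy (low modes after Grimme, 1 atm) at ωB97M-V/def2-TZVP//B3LYP-D3(BJ)/def2-SVP in the gas phase.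

The geometry of the saddle point is the next question. The optimised structure has an N6-N2 distance of 2.34 Å at the transition state. The forecast of 2.10 Å for N6-N2 came out 0.24 Å too short. The closed ring then has an N6-N2 distance of 1.36 Å at the product end of the path.

The electronic description of the two nitrogen atoms and of the chain comes from the same calculation. The bond orders are of Wiberg's kind, in the IAO basis and the charges are IAO charges, at B3LYP-D3(BJ)/def2-SVP. The imine nitrogen goes from -0.29 e on N6 at the reactant end of the path to -0.25 e on N6 at the transition state. The terminal nitrogen goes from -0.03 e on N2 at the reactant end of the path to -0.01 e on N2 at the transition state. The forming bond appears as N6-N2 with a bond order of 0.27. Along the chain, the computed structure has N6-C8 with a bond order of 1.70, C8-C5 with a bond order of 1.17 and N9-N2 with a bond order of 2.27. N6-N2 stands at 19% of its change in bond order. The blind forecast that the transition state would be early holds: this is an early transition state.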